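Look at the two molecules before you touch a single energy. In `[N-:4]=[N+:3]=[O:7]` you have a chain of three atoms: N4 at one end with the negative formal charge, N3 in the centre with the positive formal charge, and O7 at the other end. In `CC(=O)O[CH:8]=[C:9](C)C` your eye goes to the double bond C8-C9, and its two carbons carry different groups. C8 holds one hydrogen and the oxygen of the ester group. C9 holds two methyl groups and no hydrogen.

What has to happen? The two ends of the chain add across the double bond, and a ring of five atoms closes. C8-C9 drops to a single bond. O7-N3 drops to a single bond. N3 stays bound to both O7 and N4 on either route. Two new bonds form, one from O7 and one from N4, and each end of the chain can go to either carbon. That is your fork.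

One route, the methyl-bearing carbon at nitrogen path, joins N4 to C9 and O7 to C8, and it ends in `CC(=O)O[C@H:8]1[O:7][N:3]=[N:4][C:9]1(C)C`. Read around that ring: C8, O7, N3, N4, C9 and back to C8. Here C8 carries both the ester oxygen and O7, while C9 carries its two methyl groups and N4. The rival route, the methyl-bearing carbon at oxygen path, joins O7 to C9 and N4 to C8, and it ends in `CC(=O)O[C@@H:8]1[N:4]=[N:3][O:7][C:9]1(C)C`. Read around this ring: C8, N4, N3, O7, C9 and back to C8. Now C8 carries the ester oxygen and N4, while C9 carries its methyl groups and O7.

Three questions are open. How far have the new bonds come at each transition state? How high is each barrier? And how do the two reaction energies compare?

Start with the methyl-bearing carbon at nitrogen path. How long are the two new bonds at its saddle point? The optimised structure has O7-C8 at 2.13 Å and N4-C9 at 2.00 Å at the transition state of the methyl-bearing carbon at nitrogen path. How far have they come? You need a yardstick for that: bond orders are Wiberg bond orders in the IAO basis, at B3LYP-D3(BJ)/def2-SVP. On that yardstick, O7-C8 has covered 31% of the way to its product bond order at the transition state of the methyl-bearing carbon at nitrogen path, and N4-C9 has covered 46% of the way to its product bond order.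

Now turn to the methyl-bearing carbon at oxygen path, where the same five atoms make up the ring at the transition state and the partners on the two carbons are swapped. Its saddle point has O7-C9 at 2.12 Å and N4-C8 at 2.02 Å at the transition state of the methyl-bearing carbon at oxygen path. And the progress of these bonds? In the calculation, O7-C9 has covered 34% of the way to its product bond order, and N4-C8 has covered 44% of the way to its product bond order.

Both routes start from the same two molecules. How high is each barrier, then? For all that comes now, energies are given in electronic energy at ωB97M-V/def2-TZVP//B3LYP-D3(BJ)/def2-SVP in the gas phase, unless something else is named, and a barrier is counted from the separated molecules. Set side by side, the barrier in electronic energy above the separated molecules at ωB97M-V/def2-TZVP//B3LYP-D3(BJ)/def2-SVP in the gas phase on the methyl-bearing carbon at oxygen path, 30.0 kcal/mol, and that on the methyl-bearing carbon at nitrogen path, 29.3 kcal/mol, are about the same. As a single gap, the barrier in electronic energy above the separated molecules at ωB97M-V/def2-TZVP//B3LYP-D3(BJ)/def2-SVP in the gas phase of the methyl-bearing carbon at nitrogen path and that of the methyl-bearing carbon at oxygen path lie 0.7 kcal/mol apart, which counts as about the same. And the verdict? The methyl-bearing carbon at nitrogen path and the methyl-bearing carbon at oxygen path lie too close to name a winner.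

Where do the two saddle points sit between starting materials and products? The transition state is early in both paths.

The two products are different rings, which brings you to the third question. What does the calculation find for the two reactions as a whole? The reaction energy in electronic energy between the separate, relaxed molecules of the two sides at ωB97M-V/def2-TZVP//B3LYP-D3(BJ)/def2-SVP in the gas phase on the methyl-bearing carbon at oxygen path, -14.2 kcal/mol, is higher than that on the methyl-bearing carbon at nitrogen path, -17.6 kcal/mol.

One last check is open to you: the energies of the same structures at the level used to optimise them. What do the two barriers look like there? The barrier in electronic energy above the separated molecules at B3LYP-D3(BJ)/def2-SVP in the gas phase on the methyl-bearing carbon at oxygen path, 24.8 kcal/mol, and that on the methyl-bearing carbon at nitrogen path, 24.0 kcal/mol, are about the same.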